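What could the forecaster see, and what could it not see? It had the structures and the bonds that change, and it had no number from the calculation. The step under scrutiny is `FC(F)(F)c1cccc(-[c:10]2[n:5][n:4][cH:7][n:2][n:11]2)c1.CO[C:9]#[CH:3]>>CO[C:9]1=[CH:3][C@:10]2(c3cccc(C(F)(F)F)c3)[N:5]=[N:4][C@H:7]1[N:2]=[N:11]2`. The step drawn here, read from left to right, is a Diels-Alder reaction of an azine with an alkyne. Partner A is `FC(F)(F)c1cccc(-[c:10]2[n:5][n:4][cH:7][n:2][n:11]2)c1`, which bears N2, N4, N5, C7, C10 and N11, and partner B is `[CH:3]#[C:9]OC`, which bears C3 and C9. In the ring of partner A, C10 bears the aryl ring with its trifluoromethyl group, and C7 bears hydrogen. In partner B, C9 bears the methoxy group and C3 is the terminal carbon. Two bonds form, C10-C3 and C7-C9.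

What can be argued from that alone? The forecaster reasoned that the methoxy group would push electron density onto C3. It reasoned that the aryl ring would make C10 the better electron acceptor. The forecaster concluded that C3 and C10 would pair up in the main orbital interaction. It expected C10-C3 to be the shorter bond at the saddle point and C7-C9 to be noticeably longer. For the height of the climb, the forecaster reasoned that a small gap between the filled orbital of the alkyne and the empty orbital of the ring would keep the electronic part down. It expected a bimolecular entropic price to come on top of that. Both forming bonds should still be long at the saddle point, and the forecaster concluded that a strongly exergonic step would have an early transition state.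

Each of those claims needs its own number. Unless something else is named, an energy here is a free energy (harmonic, 1 atm) at ωB97M-V/def2-TZVP on geometries from B3LYP-D3(BJ)/def2-SVP in the gas phase and a barrier is counted from the separated molecules. What does the whole step amount to? The calculation arrives at a -31.4 kcal/mol reaction energy between the separate, relaxed molecules of the two sides, in free energy (harmonic, 1 atm) at ωB97M-V/def2-TZVP//B3LYP-D3(BJ)/def2-SVP in the gas phase. How high is the climb on the way there, and how much does that depend on the method? Level after level on the same structures (the saddle point and the minima on both sides, from B3LYP-D3(BJ)/def2-SVP), the barrier in free energy (harmonic, 1 atm) above the separated molecules in the gas phase reads 26.0 kcal/mol at B3LYP-D3(BJ)/def2-SVP, 22.9 kcal/mol at PBE0-D3(BJ)/def2-SVP, 24.8 kcal/mol at PBE0-D3(BJ)/def2-TZVP, 30.3 kcal/mol at ωB97X-D/6-311+G(d,p) and 29.0 kcal/mol at ωB97M-V/def2-TZVP. The blind forecast of 23.0 kcal/mol for the barrier in free energy (harmonic, 1 atm) above the separated molecules at ωB97M-V/def2-TZVP//B3LYP-D3(BJ)/def2-SVP in the gas phase turned out 6.0 kcal/mol too low.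

Next, what must be known about the orbitals? Partner B brings the HOMO of partner B at -6.6 eV at B3LYP-D3(BJ)/def2-SVP, and partner A brings the LUMO of partner A at -3.2 eV at B3LYP-D3(BJ)/def2-SVP. For the two possible pairings, the gap from the HOMO of partner A to the LUMO of partner B at B3LYP-D3(BJ)/def2-SVP, 8.0 eV, is larger than the gap from the HOMO of partner B to the LUMO of partner A at B3LYP-D3(BJ)/def2-SVP, 3.4 eV.

How long are the new bonds at the saddle point? The optimised structure has C10-C3 measuring 2.25 Å at the transition state. The forecast of 2.10 Å for C10-C3 turned out 0.15 Å too short, which counts as a hit. The other new bond has C7-C9 measuring 2.11 Å. The forecast of 2.55 Å for C7-C9 turned out 0.44 Å too long. For scale, the finished product has C10-C3 measuring 1.50 Å at the product end of the path and C7-C9 measuring 1.49 Å.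

A distance alone leaves open how much bonding exists, so a second measure is needed. Charges are IAO charges and bond orders are Wiberg bond orders in the IAO basis, at B3LYP-D3(BJ)/def2-SVP. The saddle point carries a bond order of 0.29 for C10-C3 at the transition state and a bond order of 0.33 for C7-C9. Inside the ring it has a bond order of 1.60 for N11-N2 and a bond order of 1.60 for N5-N4. Does charge pass between the partners on the way up? Partner B has given up 0.08 e of charge at the transition state, and partner A has taken up 0.08 e of charge at the transition state.

One question remains: where on the path does the saddle point stand? C10-C3 stands at 28% of its change in bond order at the transition state, and C7-C9 stands at 33% of its change in bond order. The two forming bonds have made 30% of their change in bond order on average. The blind forecast that the transition state would be early holds: the saddle point is early.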